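In `CN(C)C(=O)[CH:5]=[N+:7]=[N-:4].c1coc(C[C:6]#[CH:2])n1>>CN(C)C(=O)[C@H:5]1[N:7]=[N:4][CH:2]=[C:6]1Cc1ncco1`, a dimethylamide group sits on C5, the carbon end of the diazo unit C5, N7, N4, and C5 also carries one hydrogen. On the other side, an oxazolylmethyl group sits on C6, the inner carbon of the triple bond C6-C2, and the outer carbon C2 carries a hydrogen. The step drawn here, read from left to right, is a 1,3-dipolar cycloaddition of a diazo compound to an alkyne. Partner A is `CN(C)C(=O)[CH:5]=[N+:7]=[N-:4]`, which bears N4, C5 and N7, and partner B is `[CH:2]#[C:6]Cc1ncco1`, which bears C2 and C6. Two bonds form, C5-C6 and N4-C2, and they close a ring of five atoms, joined in the sequence C5, N7, N4, C2, C6. In the drawing, C5-N7 drops to a single bond, and the triple bond C6-C2 becomes a double bond. The product ring keeps the dimethylamide group on C5 and the oxazolylmethyl group on C6.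

The forecaster reasoned that a terminal alkyne should need a distinctly greater barrier than an activated alkyne. It expected the count from a pre-reaction complex to add an entropic cost. The forecaster reasoned that C5 should be the nucleophilic end of the diazo unit and that C6 should be the better acceptor of the alkyne. It expected C5 to attack C6 first, so that C5-C6 should be further along than N4-C2 at the transition state. It also expected the N4-C2 distance to remain clearly the longer of the two.

How long are the two forming bonds at the transition state? The optimised structure has 2.27 Å for C5-C6 and 2.20 Å for N4-C2 at the transition state. The forecast of 2.25 Å for C5-C6 turned out 0.02 Å too short, which counts as a hit. For the nitrogen-carbon contact, the forecast of 2.55 Å for N4-C2 turned out 0.35 Å too long. How far has each bond come? By bond order is meant the Wiberg bond order in the IAO basis, by charge the IAO charge, at B3LYP-D3(BJ)/def2-SVP. The saddle point carries a C5-C6 bond order of 0.29 at the transition state and an N4-C2 bond order of 0.31. C5-C6 has made 29% of its change in bond order, and N4-C2 has made 27% of its change in bond order. As for the relative progress of the two new bonds, the blind forecast that C5-C6 would be further along than N4-C2 at the transition state does not hold: at the transition state, C5-C6 and N4-C2 are about equally far along. Within the partners, the same structure shows a C5-N7 bond order of 1.27 at the transition state, a C6-C2 bond order of 2.54 and an N7-N4 bond order of 2.26. On average the two forming bonds stand at 28% of their change in bond order, and the transition state is early. The path runs in one stage.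

The questions of energy come next, and for these, unless the sentence names something else, read every energy as free energy (harmonic, 1 atm) at ωB97M-V/def2-TZVP on geometries from B3LYP-D3(BJ)/def2-SVP in the gas phase and every barrier as measured from the complex of the two partners. Which pairing of frontier orbitals lies closer? The gap from the HOMO of partner B to the LUMO of partner A at B3LYP-D3(BJ)/def2-SVP, 5.0 eV, is smaller than the gap from the HOMO of partner A to the LUMO of partner B at B3LYP-D3(BJ)/def2-SVP, 6.2 eV. What does it cost to bend each partner into its shape at the saddle point? The electronic distortion energy of partner B at B3LYP-D3(BJ)/def2-SVP in the gas phase, 12.0 kcal/mol, is smaller than that of partner A, 23.1 kcal/mol. Once bent, the two partners meet with an electronic interaction energy of -23.0 kcal/mol between the two distorted partners at the transition state at B3LYP-D3(BJ)/def2-SVP in the gas phase.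

How high is the step as a whole? The calculation gives a barrier that comes to 25.9 kcal/mol in free energy (harmonic, 1 atm) above the complex of the two partners at ωB97M-V/def2-TZVP//B3LYP-D3(BJ)/def2-SVP in the gas phase. The blind forecast of 25.0 kcal/mol for the barrier in free energy (harmonic, 1 atm) above the complex of the two partners at ωB97M-V/def2-TZVP//B3LYP-D3(BJ)/def2-SVP in the gas phase turned out 0.9 kcal/mol too low, which counts as a hit. Where does the step end? The new ring closes with a C5-C6 distance of 1.49 Å at the product end of the path and an N4-C2 distance of 1.42 Å. The balance of the whole step is a -44.2 kcal/mol reaction energy in free energy (harmonic, 1 atm) between the minima at the two ends of the path at ωB97M-V/def2-TZVP//B3LYP-D3(BJ)/def2-SVP in the gas phase.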